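Study notes on one step: `CC/[CH:5]=[CH:2]/[CH2:6][B:7](CC)CC>>CC[C@H:5]([CH:2]=[CH2:6])[B:7](CC)CC`.

The forecaster pictured boron walking across the allyl unit through a compact cyclic transition state. The step drawn here, read from left to right, is a 1,3-borotropic shift of an allylboron compound.

Keep the labels straight, reading the drawing atom by atom. In the reactant B7 is bonded to the methylene end C6, C6 is bonded to C2, and C2 is double-bonded to C5, which bears an ethyl group. The alkene is drawn trans. In the product B7 is bonded to C5, C5 keeps its ethyl group, and C2 and C6 make up a terminal vinyl end. B7 carries two ethyl groups on both sides of the arrow. So B7-C5 forms and B7-C6 breaks. C2-C5 drops to a single bond and C6-C2 rises to a double bond.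

The forecaster reasoned that the empty p orbital on boron would overlap with both C6 and C5 on one face of the allyl fragment. It thought the electron count would stay acceptable along the way, and that no charge separation would be needed. The forecaster judged boron here to be electron poor, and it thought the carbon-boron bonds would be long and fairly weak. It reasoned that the step should come easily next to a carbon analogue. The entropy cost was expected to be small because the motion is intramolecular and the transition state should be tight, though the second reason is mistaken: tightness raises the entropy cost.

The forecaster then turned to the two ends of the step. It argued that trading an internal alkene for a terminal one would count against the product. It thought that boron on a secondary carbon would gain little as well. The forecaster concluded that the forward direction would be uphill, and that this would pull the transition state toward the product side. It expected B7-C5 to be shorter than B7-C6 at the saddle point, with both distances long. The forecaster concluded that the arrangement would stay close to symmetric and bridged, and that the transition state would be central. From this reasoning it expected one definite figure for the free-energy barrier and one definite distance for each boron-carbon bond.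

Now the calculation, item by item, beginning with the energy convention: barriers are counted from the reactant at its lowest located minimum; unless something else is named they are given in free energy (harmonic, 1 M), in the gas phase, at ωB97X-D/def2-SVP//B3LYP-D3(BJ)/def2-SVP. The climb of this step comes out as a barrier of 15.4 kcal/mol in free energy (harmonic, 1 M) above the reactant at its lowest located minimum at ωB97X-D/def2-SVP//B3LYP-D3(BJ)/def2-SVP in the gas phase. The blind forecast of 16.0 kcal/mol for the barrier in free energy (harmonic, 1 M) above the reactant at its lowest located minimum at ωB97X-D/def2-SVP//B3LYP-D3(BJ)/def2-SVP in the gas phase came out 0.6 kcal/mol too high, which counts as a hit. Comparing the two sides of the arrow, the calculation has a reaction energy of 5.5 kcal/mol in free energy (harmonic, 1 M) between the separate, relaxed molecules of the two sides at ωB97X-D/def2-SVP//B3LYP-D3(BJ)/def2-SVP in the gas phase.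

Next, the geometry, with the two ordinary bonds as reference points. The old bond to boron comes with B7-C6 measuring 1.59 Å at the reactant end of the path, and the new one with B7-C5 measuring 1.59 Å at the product end of the path. At the saddle point the forming bond has B7-C5 measuring 1.76 Å at the transition state. The forecast of 2.15 Å for B7-C5 came out 0.39 Å too long. The breaking bond comes with B7-C6 measuring 1.90 Å. The forecast of 2.22 Å for B7-C6 came out 0.32 Å too long. Side by side, B7-C6 at the transition state, 1.90 Å, is longer than B7-C5, 1.76 Å.

For the bonding, charges are IAO charges and bond orders are Wiberg bond orders in the IAO basis, at B3LYP-D3(BJ)/def2-SVP. The two bonds to boron show a bond order of 0.65 for B7-C5 at the transition state and a bond order of 0.54 for B7-C6. Along the allyl carbons the optimised structure has a bond order of 1.34 for C6-C2 and a bond order of 1.20 for C2-C5. On boron the calculation has a charge of 0.34 e on B7 at the reactant end of the path, then a charge of 0.17 e on B7 at the transition state. The methylene end shows a charge of -0.38 e on C6 at the reactant end of the path, then a charge of -0.30 e on C6 at the transition state. The ethyl-bearing carbon shows a charge of -0.14 e on C5 at the reactant end of the path, then a charge of -0.17 e on C5 at the transition state.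

How far have the bonds come? B7-C5 has covered 67% of the way to its product bond order, and B7-C6 has covered 47% of the way to its product bond order. On average the two forming and breaking bonds stand at 57% of their change in bond order. At the transition state, B7-C6 is less advanced than B7-C5. The path has a single stage. On the overall look of the saddle point, the blind forecast that the transition state would be central holds: the saddle point is central.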